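In `C#CC[NH:7][CH:5]=O>>[H][H].C#CC[N:7]=[C:5]=O` H5-H7 forms, C5-H5 breaks and N7-H7 breaks. The steps of its class are taken from two public data sets and computed anew: those in which the same pattern of bonds between the same elements forms, breaks and changes in order. The reactant `C#CC[NH:7][CH:5]=O` is a formamide. C5 is the formyl carbon, and it bears three substituents as drawn: the carbonyl oxygen, the hydrogen H5 and the nitrogen N7. N7 also bears three substituents: C5, the hydrogen H7 and the methylene carbon of a propargyl group. That group is a chain of three carbons, with its methylene end on N7, a carbon-carbon triple bond at its other end and one hydrogen on the terminal carbon. The molecule is an open chain, it holds no ring, and it carries no formal charge. C5 and N7 are directly bonded, so the two reacting hydrogens stand on neighbouring atoms, and each is the sole hydrogen on its atom. The triple bond, the methylene group and the carbon-oxygen double bond stand unchanged on both sides of the arrow. At the saddle point the reacting atoms H7, N7, C5 and H5 form a ring of four atoms. One molecule gives two: H5 and H7 end up joined as dihydrogen, `[H][H]`, and the organic product is propargyl isocyanate, `C#CC[N:7]=[C:5]=O`. In the isocyanate C5-N7 rises to a double bond, C5 now bears just N7 and the oxygen, and N7 bears just C5 and the methylene carbon. Gas phase, electronic energies, barriers from the minimum at the reactant end of the path; the geometries come from B3LYP-D3(BJ)/def2-SVP. This step's barrier is 83.1 kcal/mol at B3LYP/def2-SVP and 82.8 kcal/mol at B3LYP-D3(BJ)/def2-SVP: it moves by -0.3 kcal/mol. Eight of ten of the 52 steps of its class computed alike show a move between -0.8 kcal/mol and -0.1 kcal/mol, with a median of -0.4 kcal/mol: this step lies inside that span. A small median move, -0.4 kcal/mol: what counts on a next step of this class computed alike is the allowance, 0.4 kcal/mol around the barrier at B3LYP/def2-SVP with the median added: it held in eight of ten or more of these steps. On this step itself 83.1 kcal/mol with the median added gives 82.7 kcal/mol, 0.1 kcal/mol from the 82.8 kcal/mol at B3LYP-D3(BJ)/def2-SVP: within that allowance; with nothing added the two barriers lie 0.3 kcal/mol apart; this step is one of the 52 steps counted.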